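Take the reaction as drawn, and read it for what sits on and next to the reacting atoms: `[CH:2]#[N+:9][S-:3].CN(c1ccccc1)[C:4]#[N:5]>>CN(c1ccccc1)[c:4]1[s:3][n:9][cH:2][n:5]1`. The step drawn here, read from left to right, is a 1,3-dipolar cycloaddition of a nitrile sulfide to a nitrile.

What do you see on the left? The small molecule is the nitrile sulfide, a chain of three heavy atoms. C2 stands at one end and bears a single hydrogen as its one substituent. N9 stands in the middle with a formal positive charge. S3 stands at the other end with a formal negative charge and nothing further attached. C2-N9 is drawn as a triple bond.

And the partner? The nitrile has its triple bond between C4 and N5. N5 is bare: it carries no substituent. C4 is joined to an amine nitrogen, and that nitrogen bears a methyl group and a phenyl ring. These two groups stand unchanged on both sides of the arrow.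

Which atoms meet? Read the labels across the arrow. C2 of the nitrile sulfide bonds to N5 of the nitrile, and C2-N5 forms. S3 bonds to C4, and S3-C4 forms. So two new bonds join the two molecules, one at each end of the chain.

What becomes of the two triple bonds? C2-N9 and N5-C4 are each drawn as a triple bond on the left and as a ring bond on the right. The nitrogen-sulfur bond stands on both sides of the arrow, and so does the bond from C4 to the amine nitrogen.

What is new in the product? A five-membered ring of S3, N9, C2, N5 and C4, with no formal charge left on N9 or S3.

B3LYP-D3(BJ)/def2-SVP for energies, geometries and harmonic frequencies alike, ideal gases at 298.15 K and 1 atm each; in this class two molecules meet at the saddle point, and barriers count from the separated molecules. From electronic to Gibbs free energy a barrier adds three changes: zero-point energy, thermal enthalpy, and entropy times minus the temperature. A correction of +11.7 kcal/mol leads from 5.3 kcal/mol in electronic energy to 17.0 kcal/mol in free energy. By itself the entropy term is +11.1 kcal/mol: two molecules that moved freely are one unit at the saddle point, and that motion is now vibration. In the 30 reactions counted for this class the median correction is +12.6 kcal/mol, four in five from +11.7 kcal/mol to +13.9 kcal/mol; here it lies at the lower end of that range. Adding 12.6 kcal/mol to the electronic barrier of each of these reactions gave the one in free energy to within 1.3 kcal/mol in at least four cases in five: the margin to keep. Here: 17.9 kcal/mol by the sum, 17.0 kcal/mol by the calculation: 0.9 kcal/mol apart, inside the margin.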